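What has to change in this step, `COC(=O)[C:3](C)=[N+:1]=[N-:5].Br[C:7]#[CH:6]>>COC(=O)[C@:3]1(C)[N:1]=[N:5][CH:6]=[C:7]1Br`, and what stands on each side of it?

Two bonds have to be made, C3-C7 and N5-C6. As drawn, from left to right, this step is a 1,3-dipolar cycloaddition of a diazo compound to an alkyne. The diazo compound carries a methyl group and a methyl ester group on C3. That carbon is doubly bonded to N1, which bears a formal positive charge, and N1 is doubly bonded to the terminal N5, which bears a formal negative charge. The other molecule is bromoacetylene: C7 carries the bromine, C6 carries a hydrogen, and a triple bond joins the two carbons. On the product side, C3-N1 drops to a single bond and C7-C6 drops to a double bond. Neither of these pairs of atoms comes apart, and no atom leaves its partner. The product is one neutral molecule built on a five-membered ring, which runs C3, N1, N5, C6, C7 and back to C3. In that ring the bromine stands on C7, next to C3, and the hydrogen on C6, next to N5. C3 now holds four different substituents, the methyl group, the ester group, N1 and C7, and the drawing gives this stereocentre one configuration.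

The comparison is of electronic energies in the gas phase; both levels are run on one set of geometries, from B3LYP-D3(BJ)/def2-SVP; by reaction energy is meant the difference between the separate, relaxed molecules of the two sides. At B3LYP-D3(BJ)/def2-SVP this step's reaction energy is -51.3 kcal/mol; at ωB97M-V/def2-TZVP it is -54.0 kcal/mol, a shift of -2.7 kcal/mol. Within the class, over 479 counted steps, the same change of level shifts the reaction energy by -2.4 kcal/mol in the median, by -4.2 kcal/mol to -0.6 kcal/mol in eight of ten; this step is among those counted and lies inside that span. For a further step of this class, the class's rule gives its reaction energy at ωB97M-V/def2-TZVP as the one at B3LYP-D3(BJ)/def2-SVP less 2.4 kcal/mol, usually to within 1.8 kcal/mol (how far the span above reaches from its median); the margin is on the shift between the two levels alone, not on how accurate either level is. On this step: -51.3 kcal/mol less 2.4 kcal/mol gives -53.7 kcal/mol, where ωB97M-V/def2-TZVP gives -54.0 kcal/mol; the difference, 0.3 kcal/mol, is inside the margin.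

How often such an estimate holds was counted on some computed cases of the class; for further cases it may hold less often.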